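Bonds to make, bonds to break, all read from the drawing: `N#CC[C:9]#[N+:4][S-:1].C1CC[C:3](=[O:2])C1>>N#CC[C:9]1=[N:4][S:1][O:2][C:3]12CCCC2`. As drawn, from left to right, this step is a 1,3-dipolar cycloaddition of a nitrile sulfide to a carbonyl group. This way round is one of two ways in which these two partners could add; calculation alone does not settle which way such partners take in an experiment. C9-C3 and S1-O2 are the two bonds to make, and none has to break outright. C9-N4, a triple bond in the nitrile sulfide, is a double bond in the product. C3-O2, the carbonyl bond of cyclopentanone, drops to a single bond. The nitrile sulfide is an open chain: S1 stands on N4, N4 on C9, and C9 carries a methylene group that ends in a cyano group. As drawn, N4 has a formal plus charge and S1 a formal minus charge. In the ketone, C3 stands in a five-membered carbocycle with a methylene group on each side, and O2 has C3 as its one neighbour. The product has a new five-membered ring of C9, N4, S1, O2 and C3, and it shows no formal charges. C3 belongs to both rings of the product, as a spiro centre. The structures are the gas-phase ones throughout, and a solvent model is laid on them in single-point calculations; every barrier is taken from the separated molecules; every barrier here is an electronic energy at B3LYP-D3(BJ)/def2-SVP. The barrier of this step is 16.9 kcal/mol in the gas phase, 19.4 kcal/mol in a conductor-like polarizable continuum model of toluene: the change of medium shifts the barrier by +2.5 kcal/mol. Across the 52 steps counted in this class, the median shift of the barrier is +1.9 kcal/mol; eight of ten lie between +1.2 kcal/mol and +2.7 kcal/mol; this step, itself not counted, lies within that span; such counts kept out most steps for which a remark of their own is given, as one is above. When a further step of the class is taken up, to get the barrier in the conductor-like model of toluene, add 1.9 kcal/mol to the one in the gas phase; the margin on that is 0.8 kcal/mol, the span's greatest distance from the median; such a margin leaves the continuum model's own error aside. Carried out on this step, the rule gives 16.9 kcal/mol plus 1.9 kcal/mol, that is 18.8 kcal/mol, and the calculation in the conductor-like model of toluene has 19.4 kcal/mol, and that leaves 0.6 kcal/mol, inside the margin; had nothing been added, 2.5 kcal/mol would lie between the two.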